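What can be read off the drawings before anything is asked of them? The azide `N#Cc1ccc([N:2]=[N+:9]=[N-:7])cc1` has a para-cyanophenyl ring on N2, N9 in the middle, and N7 at the other end with no substituent. The alkene `CO[CH:3]=[CH2:4]` has a methoxy group on C3, and C4 is a methylene end.

Two orientations can be drawn, and they have to be kept apart. One path goes by the name substituted carbon at terminal nitrogen: `N#Cc1ccc([N:2]=[N+:9]=[N-:7])cc1.CO[CH:3]=[CH2:4]>>CO[C@@H:3]1[N:7]=[N:9][N:2](c2ccc(C#N)cc2)[CH2:4]1`. Here N2-C4 forms and N7-C3 forms. The other goes by the name substituted carbon at substituted nitrogen: `N#Cc1ccc([N:2]=[N+:9]=[N-:7])cc1.CO[CH:3]=[CH2:4]>>CO[C@H:3]1[N:2](c2ccc(C#N)cc2)[N:9]=[N:7][CH2:4]1`. Here N2-C3 forms and N7-C4 forms. Each product holds a five-membered ring with the methoxy group on C3 and the aryl ring on N2. The drawings differ in whether those two atoms end up bonded to each other.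

What could one expect before any energy is known? The forecaster reasoned that the cyano group would leave the azide electron-poor and that the methoxy group would leave the alkene electron-rich. It reasoned that C4 would be the nucleophilic end and that C3 could carry positive charge with help from the oxygen. The forecaster thought that N7 would accept electrons from C4 while N2 would close onto C3. The forecaster argued that the opposite pairing would put positive character on C4 with nothing to support it. The forecaster expected that the substituted carbon at substituted nitrogen path would have the lower barrier. The forecaster guessed a size for the gap as well.

One convention comes before any number: unless the sentence names something else, read every energy as electronic energy at ωB97M-V/def2-TZVP on geometries from B3LYP-D3(BJ)/def2-SVP in the gas phase and every barrier as measured from the separated molecules. On the direction of the gap, the blind forecast that the substituted carbon at substituted nitrogen path would have the lower barrier holds: the barrier in electronic energy above the separated molecules at ωB97M-V/def2-TZVP//B3LYP-D3(BJ)/def2-SVP in the gas phase on the substituted carbon at terminal nitrogen path, 23.3 kcal/mol, is higher than that on the substituted carbon at substituted nitrogen path, 18.3 kcal/mol. The blind forecast of 4.0 kcal/mol for the gap by which the substituted carbon at substituted nitrogen path would lie below the other, both barriers taken in electronic energy above the separated molecules at ωB97M-V/def2-TZVP//B3LYP-D3(BJ)/def2-SVP in the gas phase, came out 1.0 kcal/mol too small, which counts as a hit.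

In the calculation the substituted carbon at substituted nitrogen path is favoured over the substituted carbon at terminal nitrogen path, of the paths computed, and the barrier in electronic energy above the separated molecules at ωB97M-V/def2-TZVP//B3LYP-D3(BJ)/def2-SVP in the gas phase of the substituted carbon at terminal nitrogen path lies 5.0 kcal/mol above that of the substituted carbon at substituted nitrogen path. Is there a second energy to look at? The geometries came with barriers of their own: the barrier in electronic energy above the separated molecules at B3LYP-D3(BJ)/def2-SVP in the gas phase on the substituted carbon at terminal nitrogen path, 16.6 kcal/mol, is higher than that on the substituted carbon at substituted nitrogen path, 11.2 kcal/mol. And what of the two products? For these, the reaction energy in electronic energy between the separate, relaxed molecules of the two sides at ωB97M-V/def2-TZVP//B3LYP-D3(BJ)/def2-SVP in the gas phase on the substituted carbon at substituted nitrogen path, -32.5 kcal/mol, is lower than that on the substituted carbon at terminal nitrogen path, -30.1 kcal/mol.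

In what do the two transition states differ? The bond orders are of Wiberg's kind, in the IAO basis and the charges are IAO charges, at B3LYP-D3(BJ)/def2-SVP. How far have the new bonds come on each path? N2-C4 has covered 35% of the way to its product bond order at the transition state of the substituted carbon at terminal nitrogen path, and N7-C3 has covered 36% of the way to its product bond order. On the other path, N2-C3 has covered 24% of the way to its product bond order at the transition state of the substituted carbon at substituted nitrogen path, and N7-C4 has covered 44% of the way to its product bond order. N7-C4 is further along than N2-C3 at the transition state of the substituted carbon at substituted nitrogen path. The transition state is early in both paths.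

Where does the charge sit? Take N7, the end of the azide with no substituent: the charge on N7 at the transition state of the substituted carbon at terminal nitrogen path, -0.18 e, is more negative than that at the transition state of the substituted carbon at substituted nitrogen path, -0.15 e. And N2, the atom that carries the ring? The charge on N2 at the transition state of the substituted carbon at substituted nitrogen path, -0.23 e, is more negative than that at the transition state of the substituted carbon at terminal nitrogen path, -0.16 e. Does the charge on N2 at the transition state go with the barrier in this pair?

In this pair the lower barrier in electronic energy above the separated molecules at ωB97M-V/def2-TZVP//B3LYP-D3(BJ)/def2-SVP in the gas phase goes with the more negative charge on N2 at the transition state.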